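For `C[S:1](C)=O.Fc1c(F)c(F)c([C:7](=[O:8])[O:6][OH:9])c(F)c1F>>C[S:1](C)(=O)=[O:9].Fc1c(F)c(F)c([C:7]([OH:8])=[O:6])c(F)c1F`, the bonds to be made are S1-O9 and H9-O8, and the bonds to be broken are O9-H9 and O9-O6. As drawn, from left to right, this step is an oxidation of a sulfoxide to a sulfone by a peracid. In the drawn peracid, O9 is joined to O6 and carries H9, while O8 is the carbonyl oxygen on C7. On the product side O9 stands on S1, which keeps its two methyl groups and its original oxygen, and the former H9 stands on O8. At the carboxyl carbon, O6-C7 rises to a double bond and C7-O8 drops to a single bond. The five fluorines on the ring take no part in the drawn change.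

The saddle point and the minima on both sides were optimised at B3LYP-D3(BJ)/def2-SVP, and every other level named here is a single point on those geometries. How high is the barrier at the level of the optimisation, how large is the reaction energy there, and how far do these numbers differ from level to level? Barriers are counted from the separated molecules; unless something else is named they are given in electronic energy, in the gas phase, at B3LYP-D3(BJ)/def2-SVP. For the saddle point, the calculation gives a barrier of 3.0 kcal/mol in electronic energy above the separated molecules at B3LYP-D3(BJ)/def2-SVP in the gas phase. Beside it stands a reaction energy in electronic energy between the separate, relaxed molecules of the two sides at B3LYP-D3(BJ)/def2-SVP in the gas phase that comes to -55.2 kcal/mol.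

The series of single points opens with a barrier of 5.6 kcal/mol in electronic energy above the separated molecules at B3LYP/6-31G(d)//B3LYP-D3(BJ)/def2-SVP in the gas phase. The same single point returns a reaction energy in electronic energy between the separate, relaxed molecules of the two sides at B3LYP/6-31G(d)//B3LYP-D3(BJ)/def2-SVP in the gas phase that comes to -56.7 kcal/mol. Going from B3LYP-D3(BJ)/def2-SVP to B3LYP/6-31G(d)//B3LYP-D3(BJ)/def2-SVP, in electronic energy in the gas phase, raises the barrier, counted from the separated molecules, by 2.6 kcal/mol.

What happens with a different functional on that basis set? The answer here is a barrier of 16.2 kcal/mol in electronic energy above the separated molecules at M06-2X/6-31G(d)//B3LYP-D3(BJ)/def2-SVP in the gas phase. For the two sides of the step, this single point yields a reaction energy in electronic energy between the separate, relaxed molecules of the two sides at M06-2X/6-31G(d)//B3LYP-D3(BJ)/def2-SVP in the gas phase that comes to -60.2 kcal/mol. Going from B3LYP-D3(BJ)/def2-SVP to M06-2X/6-31G(d)//B3LYP-D3(BJ)/def2-SVP, in electronic energy in the gas phase, raises the barrier, counted from the separated molecules, by 13.2 kcal/mol.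

With that functional kept and the basis set exchanged, the calculation comes to a barrier of 16.9 kcal/mol in electronic energy above the separated molecules at M06-2X/def2-TZVP//B3LYP-D3(BJ)/def2-SVP in the gas phase. Its counterpart for the whole step is a reaction energy in electronic energy between the separate, relaxed molecules of the two sides at M06-2X/def2-TZVP//B3LYP-D3(BJ)/def2-SVP in the gas phase that comes to -72.7 kcal/mol. Going from B3LYP-D3(BJ)/def2-SVP to M06-2X/def2-TZVP//B3LYP-D3(BJ)/def2-SVP, in electronic energy in the gas phase, raises the barrier, counted from the separated molecules, by 13.9 kcal/mol.

One more functional on that basis set closes the series, with a barrier of 6.6 kcal/mol in electronic energy above the separated molecules at PBE0-D3(BJ)/def2-TZVP//B3LYP-D3(BJ)/def2-SVP in the gas phase. Next to this barrier stands a reaction energy in electronic energy between the separate, relaxed molecules of the two sides at PBE0-D3(BJ)/def2-TZVP//B3LYP-D3(BJ)/def2-SVP in the gas phase that comes to -73.9 kcal/mol. Going from B3LYP-D3(BJ)/def2-SVP to PBE0-D3(BJ)/def2-TZVP//B3LYP-D3(BJ)/def2-SVP, in electronic energy in the gas phase, raises the barrier, counted from the separated molecules, by 3.6 kcal/mol. M06-2X/def2-TZVP puts the barriers of this class too high, and here B3LYP-D3(BJ)/def2-SVP happens to be the better guide: in the gas phase it gives this step an electronic barrier of 3.0 kcal/mol above the separated molecules.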